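Let us begin with what stays the same. In both reactions one molecule, `[S-][N+]#Cc1ccccc1`, adds across a carbon-carbon double bond, and we can write the methyl member in full as `c1ccc([C:9]#[N+:7][S-:2])cc1.C/[CH:4]=[CH:3]/C>>C[C@H:4]1[C:9](c2ccccc2)=[N:7][S:2][C@@H:3]1C`. Reading that partner from left to right, S2 carries the formal negative charge, N7 carries the formal positive charge, and C9 is triple-bonded to N7 and bears a phenyl ring. Two bonds form, C9-C4 and S2-C3, and the product contains a five-membered ring. C4-C3 drops to a single bond, and C9-N7 is drawn double in the product. C4 carries a methyl group in both reactions.

What changes is the group on C3. It is methyl in one member and methoxy in the other, whose partner is `CO/[CH:3]=[CH:4]/C`. That group sits directly on an atom that gains a bond, the carbon that S2 has to reach. Two questions go on the board. What does the change do to the barrier? And does it touch both new bonds, or one of them?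

The level is ωB97M-V/def2-TZVP//B3LYP-D3(BJ)/def2-SVP in the gas phase, the energies are given in electronic energy and a barrier is counted from the separated molecules, unless something else is named. Going from the methyl member to the methoxy member lowers the barrier in electronic energy above the separated molecules at ωB97M-V/def2-TZVP//B3LYP-D3(BJ)/def2-SVP in the gas phase by 1.6 kcal/mol, from 11.4 kcal/mol to 9.8 kcal/mol. For a second look at the same pair, the barrier in electronic energy above the separated molecules at B3LYP-D3(BJ)/def2-SVP in the gas phase for the methoxy member, 4.3 kcal/mol, is lower than that for the methyl member, 6.6 kcal/mol.

Now we turn to the two transition states. The group stands on C3. The next bond to ask about is S2-C3. S2-C3 at the transition state of the methoxy member, 2.97 Å, is longer than that bond at the transition state of the methyl member, 2.78 Å. Bond orders are Wiberg bond orders in the IAO basis, at B3LYP-D3(BJ)/def2-SVP. How far has this bond come on its way to the product? The share of its change in bond order that S2-C3 has made at the transition state of the methoxy member, 18%, is smaller than that at the transition state of the methyl member, 25%.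

Then we move across the double bond to C4, where the other new bond forms. What do we find for C9-C4? The two members are about the same in the C9-C4 distance and the share of its change in bond order that C9-C4 has made, all at the transition state.

Where does each saddle point stand on the path? The transition state is early in both members. And where does the step end? The reaction energy in electronic energy between the separate, relaxed molecules of the two sides at ωB97M-V/def2-TZVP//B3LYP-D3(BJ)/def2-SVP in the gas phase for the methyl member, -51.7 kcal/mol, and that for the methoxy member, -50.9 kcal/mol, are about the same.

One question remains on the board. How does the barrier go with the S2-C3 distance at the transition state?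

In this pair the lower barrier in electronic energy above the separated molecules at ωB97M-V/def2-TZVP//B3LYP-D3(BJ)/def2-SVP in the gas phase goes with the longer S2-C3 distance at the transition state.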